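`COC(=O)C[C:2]#[N+:9][N-:5][C:4](OC)=[CH2:8]`

I start with the one bond that has to be made, C2-C8, in `COC(=O)C[C:2]#[N+:9][N-:5][C:4](OC)=[CH2:8]>>COC(=O)C[C:2]1=[N:9][N:5]=[C:4](OC)[CH2:8]1`. Nothing on the drawing breaks outright. C2-N9 goes from triple to double as drawn. C4-C8 drops to a single bond. N5-C4 rises to a double bond. The formal charges on N9 and N5 are gone on the right. The product is a five-membered ring that carries a methoxy group and a side chain with an ester group.

As drawn, from left to right, this step is a 1,5-electrocyclisation of an N-vinyl nitrile imine.

So I have one saddle point to deal with. How high is it? How many different numbers can rightly be called its barrier? What happens when I change the kind of energy? What happens when I change the method?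

I fix my convention now: energies are given in electronic energy at ωB97M-V/def2-TZVP//B3LYP-D3(BJ)/def2-SVP in the gas phase and a barrier is counted from the reactant at its lowest located minimum, unless something else is named. The calculation gives the saddle point a 12.2 kcal/mol barrier at ωB97M-V/def2-TZVP//B3LYP-D3(BJ)/def2-SVP in the gas phase, in electronic energy, above the reactant at its lowest located minimum. That is my anchor. I now walk through the kinds of energy, one at a time, and I write each one down before I move on.

Zero-point energy comes in, and I note an 11.5 kcal/mol barrier at ωB97M-V/def2-TZVP//B3LYP-D3(BJ)/def2-SVP in the gas phase, in electronic energy with zero-point energy, above the reactant at its lowest located minimum. Enthalpy comes next, with an 11.0 kcal/mol barrier at ωB97M-V/def2-TZVP//B3LYP-D3(BJ)/def2-SVP in the gas phase, in enthalpy, above the reactant at its lowest located minimum.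

The free energy of activation is the difference in Gibbs free energy between the saddle point and the reactant minimum, with thermal and entropy terms included for both at a stated temperature and pressure.

I take the harmonic treatment and note a 12.3 kcal/mol barrier at ωB97M-V/def2-TZVP//B3LYP-D3(BJ)/def2-SVP in the gas phase, in free energy (harmonic, 1 atm), above the reactant at its lowest located minimum. Now the low modes are handled after Grimme, and I note a 12.0 kcal/mol barrier at ωB97M-V/def2-TZVP//B3LYP-D3(BJ)/def2-SVP in the gas phase, in free energy (low modes after Grimme, 1 atm), above the reactant at its lowest located minimum. The standard state is the remaining change. With harmonic modes I note a 12.3 kcal/mol barrier at ωB97M-V/def2-TZVP//B3LYP-D3(BJ)/def2-SVP in the gas phase, in free energy (harmonic, 1 M), above the reactant at its lowest located minimum. With the Grimme treatment I note a 12.0 kcal/mol barrier at ωB97M-V/def2-TZVP//B3LYP-D3(BJ)/def2-SVP in the gas phase, in free energy (low modes after Grimme, 1 M), above the reactant at its lowest located minimum.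

That finishes the kinds of energy. Now I keep the structures fixed and change the method. How far does the barrier move?

On the geometries optimised at B3LYP-D3(BJ)/def2-SVP, the saddle point's and those of the minima on both sides, the barrier in electronic energy above the reactant at its lowest located minimum in the gas phase comes to 13.5 kcal/mol at B3LYP-D3(BJ)/def2-SVP, 13.7 kcal/mol at PBE0-D3(BJ)/def2-SVP, 13.1 kcal/mol at ωB97X-D/6-311+G(d,p), 14.0 kcal/mol at ωB97X-D/def2-SVP and 12.2 kcal/mol at ωB97M-V/def2-TZVP.

I check each method in turn against the one that made the geometries. Set against B3LYP-D3(BJ)/def2-SVP, PBE0-D3(BJ)/def2-SVP//B3LYP-D3(BJ)/def2-SVP moves the barrier, counted from the reactant at its lowest located minimum, by 0.2 kcal/mol: the two values count as about the same; both barriers are in electronic energy in the gas phase. Next, set against B3LYP-D3(BJ)/def2-SVP, ωB97X-D/6-311+G(d,p)//B3LYP-D3(BJ)/def2-SVP moves the barrier, counted from the reactant at its lowest located minimum, by 0.4 kcal/mol: the two values count as about the same; both barriers are in electronic energy in the gas phase. And set against B3LYP-D3(BJ)/def2-SVP, ωB97X-D/def2-SVP//B3LYP-D3(BJ)/def2-SVP moves the barrier, counted from the reactant at its lowest located minimum, by 0.5 kcal/mol: the two values count as about the same; both barriers are in electronic energy in the gas phase.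

Where does the step lead? The step has a -47.9 kcal/mol reaction energy at B3LYP-D3(BJ)/def2-SVP in the gas phase, in electronic energy, between the minima at the two ends of the path. It also has a -59.5 kcal/mol reaction energy at ωB97M-V/def2-TZVP//B3LYP-D3(BJ)/def2-SVP in the gas phase, in electronic energy, between the minima at the two ends of the path.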